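`C[C:7]([C:3]#[C:5]N)=[CH2:2].[H][H]`

Before any energy is quoted, it pays to list what has to happen to the bonds. C2-Ha forms, C5-Hb forms, and Hb-Ha breaks. The carbon partner is `C[C:7]([C:3]#[C:5]N)=[CH2:2]`, the other partner is `[H][H]`, and the product is `C[C:7](=[C:3]=[CH:5]N)[CH3:2]`.

What do the drawings alone say? C2 is a terminal methylene carbon, double-bonded to C7, and C7 also bears a methyl group. C7 is joined to C3, and C3 is triple-bonded to C5, the carbon that carries the amino group. In the product C2 has become a methyl carbon, and C7, C3 and C5 make up a chain of two cumulated double bonds. Along the carbon chain, C2-C7 drops to a single bond, C7-C3 rises to a double bond, and the triple bond C5-C3 drops to a double bond. The two hydrogen atoms go to the two ends of the four-carbon chain, so C2, C7, C3, C5, Hb and Ha close a ring of six atoms at the transition state.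

That is all the structures give. Several things remain open. Does the path run through an intermediate? Where on it does the transition state lie? How do the two new bonds to hydrogen stand relative to each other at that place? And how high is the barrier?

Two conventions have to be fixed before anything can be read. On the measure of bonding, by bond order is meant the Wiberg bond order in the IAO basis. On the energies, barriers are counted from the complex of the two partners; unless something else is named they are given in electronic energy, in the gas phase, at B3LYP-D3(BJ)/def2-SVP.

The number of stages is the thing to settle at the outset, and in the calculation the path runs in one stage. With that known, the path is worth walking from the reactant end. The atoms to watch are Ha and Hb: how close each stands to its carbon, and how much of their own bond is left. On the climb, at 49% of the stretch of the path in which the bonds change the electronic energy at B3LYP-D3(BJ)/def2-SVP in the gas phase is 33.6 kcal/mol above the complex of the two partners, with C2-Ha at 1.75 Å (bond order 0.22), C5-Hb at 1.63 Å (0.24), Hb-Ha at 0.87 Å (0.68).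

Where is the top? According to the computed path, the transition state comes at 58% of the stretch of the path in which the bonds change. A place along the path is one measure; the state of the bonds is another, and judged by how far the bond changes have come, the transition state is early. What of the two bonds to carbon at that place? There C5-Hb and C2-Ha are about equally far along at the transition state.

Next the far side of the top deserves a look, with the same three distances and bond orders in view. On that side, at 73% of the stretch of the path in which the bonds change the electronic energy at B3LYP-D3(BJ)/def2-SVP in the gas phase is 29.3 kcal/mol above the complex of the two partners, with C2-Ha at 1.47 Å (bond order 0.59), C5-Hb at 1.37 Å (0.60), Hb-Ha at 1.14 Å (0.28).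

What remains is the height itself. The path just walked has a barrier of 34.6 kcal/mol in electronic energy above the complex of the two partners at B3LYP-D3(BJ)/def2-SVP in the gas phase. A sceptic asks for a second opinion on the same geometries, and that opinion is a barrier of 40.3 kcal/mol in electronic energy above the complex of the two partners at ωB97M-V/def2-TZVP//B3LYP-D3(BJ)/def2-SVP in the gas phase.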